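Look first at what sits on the reacting atoms. You have `Fc1ccc([C:5]#[N+:7][O-:8])cc1`: C5 carries the para-fluorophenyl group and is triple-bonded to N7, and N7 carries O8, which bears the negative charge. The partner is `OC[C:3]#[CH:9]`: C3 carries the hydroxymethyl group, C9 carries a hydrogen, and a triple bond joins the two carbons.

What can these two molecules do? C5 and O8 are the ends of a three-atom unit, and C3 and C9 are the ends of the triple bond. Each end of one must meet an end of the other, and there are two ways to pair them. One path, called substituted carbon at carbon, is drawn `Fc1ccc([C:5]#[N+:7][O-:8])cc1.OC[C:3]#[CH:9]>>OC[c:3]1[c:5](-c2ccc(F)cc2)[n:7][o:8][cH:9]1`. There C5-C3 and O8-C9 form, and the product is `OCc1conc1-c1ccc(F)cc1`, with the aryl-bearing ring carbon next to the hydroxymethyl-bearing one. The other path, substituted carbon at oxygen, is drawn `Fc1ccc([C:5]#[N+:7][O-:8])cc1.OC[C:3]#[CH:9]>>OC[c:3]1[o:8][n:7][c:5](-c2ccc(F)cc2)[cH:9]1`. There C5-C9 and O8-C3 form, and the product is `OC[c:3]1[cH:9][c:5](-c2ccc(F)cc2)[n:7][o:8]1`, with C9 and its hydrogen between those two ring carbons. Each product is a five-membered ring.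

What would you expect from the drawings alone? The forecaster reasoned that the larger coefficient at C5 would pair best with the larger coefficient at C9. It argued that joining C5 to C3 would force the aryl group and the hydroxymethyl group into close contact. The forecaster expected that the path with O8 on C3 would have the lower barrier. It thought that the hydroxyl might stabilise either transition state through a weak interaction, and that this would limit the gap.

Unless the sentence names something else, read every energy as electronic energy at ωB97M-V/def2-TZVP on geometries from B3LYP-D3(BJ)/def2-SVP in the gas phase and every barrier as measured from the separated molecules. As to the ordering of the two barriers, the blind forecast that the substituted carbon at oxygen path would have the lower barrier holds: the barrier in electronic energy above the separated molecules at ωB97M-V/def2-TZVP//B3LYP-D3(BJ)/def2-SVP in the gas phase on the substituted carbon at oxygen path, 11.4 kcal/mol, is lower than that on the substituted carbon at carbon path, 14.3 kcal/mol. The blind forecast of 2.5 kcal/mol for the gap by which the substituted carbon at oxygen path would lie below the other, both barriers taken in electronic energy above the separated molecules at ωB97M-V/def2-TZVP//B3LYP-D3(BJ)/def2-SVP in the gas phase, came out 0.4 kcal/mol too small, which counts as a hit.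

How do the two paths stand once you set them side by side? The substituted carbon at oxygen path is favoured over the substituted carbon at carbon path, of the paths computed, and the barrier in electronic energy above the separated molecules at ωB97M-V/def2-TZVP//B3LYP-D3(BJ)/def2-SVP in the gas phase of the substituted carbon at oxygen path lies 2.9 kcal/mol below that of the substituted carbon at carbon path.

And the rings themselves? The calculation arrives at a reaction energy on the substituted carbon at carbon path of -85.3 kcal/mol in electronic energy between the separate, relaxed molecules of the two sides at ωB97M-V/def2-TZVP//B3LYP-D3(BJ)/def2-SVP in the gas phase. Beside it stands a reaction energy on the substituted carbon at oxygen path of -86.3 kcal/mol in electronic energy between the separate, relaxed molecules of the two sides at ωB97M-V/def2-TZVP//B3LYP-D3(BJ)/def2-SVP in the gas phase.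

Bond orders are Wiberg bond orders in the IAO basis, at B3LYP-D3(BJ)/def2-SVP. With that settled, go to the transition states and ask how far each new bond has come. On the one path, C5-C3 stands at 21% of its change in bond order at the transition state of the substituted carbon at carbon path, and O8-C9 stands at 19% of its change in bond order. C5-C3 and O8-C9 are about equally far along at the transition state of the substituted carbon at carbon path. On the other path, C5-C9 stands at 24% of its change in bond order at the transition state of the substituted carbon at oxygen path, and O8-C3 stands at 14% of its change in bond order.

How far have the new bonds come on each path as a pair? The mean share of their change in bond order that the two forming bonds have made at the transition state of the substituted carbon at carbon path, 20%, and that at the transition state of the substituted carbon at oxygen path, 19%, are about the same, and the transition state is early in both paths.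

What about the balance between the two new bonds within each transition state? The synchronicity at the transition state of the substituted carbon at oxygen path, 0.76, is smaller than that at the transition state of the substituted carbon at carbon path, 0.96.

Now put the two barriers on the geometry's own footing, where the barrier in electronic energy above the separated molecules at B3LYP-D3(BJ)/def2-SVP in the gas phase on the substituted carbon at oxygen path, 6.0 kcal/mol, is lower than that on the substituted carbon at carbon path, 10.5 kcal/mol.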